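Let us start with the drawing, so take a good look at it: `[CH2:5]=[S+:9][O-:4].C/[CH:1]=[CH:3]\c1cc(F)cc(F)c1>>C[C@@H:1]1[O:4][S:9][CH2:5][C@@H:3]1c1cc(F)cc(F)c1`. What sits on the reacting atoms? On the alkene, C1 carries a methyl group and C3 carries a phenyl ring with two fluorine atoms, both meta to the ring carbon joined to C3. Each of these two alkene carbons also bears one hydrogen, and the alkene is drawn cis, with the methyl group and the aryl group on the same side of C3-C1. And the other molecule? It has no substituent beyond hydrogen: C5 is a plain methylene end with two hydrogens. S9 stands between C5 and O4, and O4 is the terminal atom. S9 bears the formal positive charge and O4 bears the formal negative charge.

The step drawn here, read from left to right, is a 1,3-dipolar cycloaddition of a sulfine (a thiocarbonyl oxide) to an alkene.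

Now, what has to happen between the left side and the right side? Two bonds form. C5-C3 forms, joining the methylene carbon to the alkene carbon that bears the aryl group. O4-C1 forms, joining the terminal oxygen to the alkene carbon that bears the methyl group. Does any bond break outright? None does, as drawn. C5-S9 drops to a single bond, and C3-C1 drops to a single bond. S9-O4 is drawn as a single bond on both sides of the arrow, while the formal charges on S9 and O4 are gone on the right.

What do you get in the product? Follow the atoms around: C1 is bonded to O4, O4 to S9, S9 to C5, C5 to C3, and C3 back to C1, so a five-membered ring closes. The methyl group stays on C1 and the aryl group stays on C3, and both of these ring carbons are drawn with a defined configuration. Sulfur and oxygen are neighbours in that ring, and the methylene carbon sits between S9 and C3. At the saddle point the reacting atoms form a ring of five atoms, and the shape of this transition state is exo.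

At B3LYP-D3(BJ)/def2-SVP in the gas phase: electronic energies, counted from the complex of the two partners; a bond's progress is the share made of its change in Wiberg bond order between the path's two ends. The step has a barrier of 18.7 kcal/mol and a reaction energy of -36.7 kcal/mol. The saddle point in numbers: C5-C3 2.23 Å (bond order 0.38) and O4-C1 2.15 Å (bond order 0.33). At the saddle point the two forming bonds have come 36% of their way on the mean; its class, 299 steps computed alike, has a median of 37%, with eight of ten from 33% to 39%: this step lies inside that span. Halved at the median of their reaction energies, -30.6 kcal/mol, these steps show a median of 36% at the saddle points of the more downhill half and of 38% in the other half: in this class the bonds have come less far at the saddle points of the more downhill steps; this step is of the more downhill half. Its class beside two others computed alike, in the order of their median reaction energies; each gives that median and the median of how far the bonds have come at the saddle points: a Diels-Alder reaction with an alkyne as the dienophile, 78 steps: -54.9 kcal/mol, 29%; this step's class, 299 steps: -30.6 kcal/mol, 37%; a [1,7]-sigmatropic hydrogen shift, 67 steps: -3.7 kcal/mol, 49%. A next step of this step's class has 4 points to allow for around the class's median: eight of ten or more of its steps keep within that; less far the more downhill that next step is. The def2-SVP basis is too small for the bonds of oxidised sulfur. With the geometries unchanged, a better level, ωB97M-V/def2-TZVP, gives this step a barrier of 25.8 kcal/mol and a reaction energy of -32.3 kcal/mol. At ωB97M-V/def2-TZVP the median reaction energy for this step's class would be about -27 kcal/mol in place of -30.6 kcal/mol.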